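`C[C:3]1(C)[CH:1]=[C:9](c2cc(F)cc(F)c2)[CH:7]=[CH:4][S:2]1>>C[C:3](C)=[CH:1]/[C:9](c1cc(F)cc(F)c1)=[CH:7]\[CH:4]=[S:2]`

`CCC[C:9]1=[CH:1][C:3](C)(C)[S:2][CH:4]=[CH:7]1>>CCC/[C:9]([CH:1]=[C:3](C)C)=[CH:7]/[CH:4]=[S:2]`

The two reactions drawn here belong to one class: read from left to right, each is a six-electron ring opening of a 2H-thiopyran, in which the bond from sulfur to the saturated ring carbon breaks, to an open-chain thiocarbonyl compound with a cis middle double bond.

The single change between the two structures is the group on C9: the 3,5-difluorophenyl member carries a 3,5-difluorophenyl ring there, the propyl member a propyl chain. All other atoms are drawn alike, and one account of the bonds serves both reactions.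

Each starting molecule is a six-membered ring made of one sulfur and five carbons. Going round it from sulfur, S2 is bonded to C3, the saturated carbon with two methyl groups; then come C1, C9, C7 and C4, and C4 is bonded back to S2. The ring holds two carbon-carbon double bonds, C1-C9 and C7-C4.

One bond breaks: S2-C3. No new bond forms between atoms that were apart, and the ring opens. The rest of the change is a shift of double bonds along the chain. C1-C9 drops to a single bond, and C7-C4 drops to a single bond. C3-C1 rises to a double bond, C9-C7 rises to a double bond, and S2-C4 rises to a double bond.

C9 is neither end of the breaking bond. It is bonded to C1 and C7, two bonds from C3 and three bonds from S2, and the changed group stands directly on it. The bond from C9 to that group is drawn single on both sides.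

Each product is an open chain. At one end S2 is double-bonded to C4 as a thiocarbonyl group; at the other end C3 carries its two methyl groups and a double bond to C1. Between those ends, C9 and its group stand on the middle double bond, C9-C7.

The level B3LYP-D3(BJ)/def2-SVP and the gas phase hold for every barrier here; which barrier is the lower is said only for gaps over 1.0 kcal/mol; both kinds of energy are asked on one set of geometries, optimised at B3LYP-D3(BJ)/def2-SVP, with the harmonic frequencies from there; for either member a barrier is the height above the reactant at its lowest located minimum; the free energies are for 298.15 K, each molecule taken as an ideal gas at 1 atm.

In electronic energy, the 3,5-difluorophenyl member has a barrier of 21.6 kcal/mol and the propyl member one of 23.2 kcal/mol; between the two lies a gap of 1.6 kcal/mol, the 3,5-difluorophenyl member being the lower.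

In free energy the calculation gives 20.1 kcal/mol for the 3,5-difluorophenyl member and 21.3 kcal/mol for the propyl member, a gap of 1.2 kcal/mol with the 3,5-difluorophenyl member as the lower.

From electronic energy to free energy the 3,5-difluorophenyl member's barrier moves by -1.5 kcal/mol and the propyl member's by -1.9 kcal/mol; with its sign, as the propyl member's barrier less the 3,5-difluorophenyl member's, the gap reads +1.6 kcal/mol and then +1.2 kcal/mol: a move of 0.4 kcal/mol.

For the 263 pairs counted in this class, which 242 reactions make up, the median size of a barrier's move is 1.6 kcal/mol, that of a gap's move 0.2 kcal/mol; 0.7 kcal/mol or less holds for eight of ten gaps; 160 of the pairs have a gap that is called in electronic energy: in free energy the order is kept in 150 of these, turned round in none and too close to call in 10; the count holds this pair too.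

Where a further pair of the class comes in, the gap in free energy is estimated as the gap in electronic energy, plus or minus 0.7 kcal/mol in eight cases of ten; the barriers themselves move at least twice as far: 1.6 kcal/mol in the median against 0.2 kcal/mol; how true the harmonic treatment is lies outside these numbers.

Worked on this pair: a move of 0.4 kcal/mol, within the 0.7 kcal/mol that eight of ten keep; the 3,5-difluorophenyl member has the lower barrier in electronic energy and in free energy alike: the order holds.

How often such an estimate holds was counted on some computed cases of the class; for further cases it may hold less often.

B3LYP-D3(BJ)/def2-SVP puts the electronic barriers too low: on the same geometries ωB97M-V/def2-TZVP gives 30.2 kcal/mol for the 3,5-difluorophenyl member and 31.2 kcal/mol for the propyl member.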